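In `O=c1o[cH:7][cH:5][cH:2][c:1]1C(F)(F)F.COB(OC)[C:8]#[CH:9]>>COB(OC)[C:8]1=[CH:9][C@H:7]2OC(=O)[C@:1]1(C(F)(F)F)[CH:2]=[CH:5]2`, which bonds change between the labelled atoms, and what does the barrier of this step say for a further reaction of its class? As drawn, from left to right, this step is a Diels-Alder reaction of a 2-pyrone with an alkyne.

In `O=c1o[cH:7][cH:5][cH:2][c:1]1C(F)(F)F` the six ring atoms run from the carbonyl carbon through the ring oxygen to C7, C5, C2 and C1, and C1 is bonded to the carbonyl carbon. C1 carries the trifluoromethyl group and has the lactone carbonyl as its neighbour; C7 carries one hydrogen and has the ring oxygen as its neighbour. C2 and C5 lie between them, each with one hydrogen. Drawn with localised bonds, this ring has double bonds at C1-C2 and C5-C7 and a single bond at C2-C5. In `COB(OC)[C:8]#[CH:9]` a triple bond joins C8 and C9: C8 carries a boron atom with two methoxy groups on it, and C9 carries one hydrogen.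

The pairing of the ends is read from the product. C1 meets C8, so the carbon with the trifluoromethyl group joins the carbon with the boron; C7 meets C9, so the carbon beside the ring oxygen joins the carbon with the hydrogen. Two bonds form, C1-C8 and C7-C9. C8-C9 drops to a double bond. C1-C2 and C5-C7 each drop to a single bond, and C2-C5 rises to a double bond. Nothing breaks away: every atom of both molecules stays in the one product, `COB(OC)[C:8]1=[CH:9][C@@H:7]2[CH:5]=[CH:2][C@@:1]1(C(F)(F)F)C(=O)O2`. What is new in it is a ring of six carbon atoms, C1, C2, C5, C7, C9 and C8, with the lactone unit of carbonyl carbon and oxygen spanning C1 and C7 as a bridge. C1 now bears four carbon neighbours, one of them the trifluoromethyl carbon, and C7 bears the oxygen, two carbons and a hydrogen. C8 still bears the boron atom and C9 its hydrogen.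

Both barriers count from the separated molecules, at B3LYP-D3(BJ)/def2-SVP, with geometries and harmonic frequencies of that level, as ideal gases at 298.15 K and 1 atm each; in this class two molecules meet at the saddle point. The Gibbs free energy of activation is the electronic barrier plus the changes in zero-point energy and thermal enthalpy, plus the entropy term, which is minus the temperature times the change in entropy. The barrier goes from 12.4 kcal/mol in electronic energy to 27.7 kcal/mol in free energy: by +15.3 kcal/mol. Two molecules become one unit at the saddle point, so free motion turns into vibration: the entropy term alone comes to +15.0 kcal/mol. Four in five of 157 counted reactions of the class show a correction from +12.4 kcal/mol to +14.8 kcal/mol, median +13.5 kcal/mol; here it lies over that range. What to try on a further reaction of the class: add 13.5 kcal/mol, allow a margin of 1.3 kcal/mol; at least four cases in five stayed inside that. This reaction's own sum, 25.9 kcal/mol, misses the computed 27.7 kcal/mol by 1.8 kcal/mol: outside the margin.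

How often such an estimate holds was counted on some computed cases of the class; for further cases it may hold less often.

This step's electronic barrier is better taken from ωB97M-V/def2-TZVP, which on the same geometries gives 19.5 kcal/mol.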